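One molecule, `CC(=O)[N-:8]/[N+:6](C)=[N:9]/C`, is a chain of three nitrogens. N8 at one end carries the acetyl group and a formal negative charge. N6 in the middle carries a methyl group and a formal positive charge, and a double bond joins it to N9, the other end, which carries a methyl group of its own. The other molecule, `FC(F)[C:2]#[CH:1]`, is a terminal alkyne: C1 bears a hydrogen and C2 bears the difluoromethyl group.

Which bonds can form between them? Each end of the nitrogen chain has to bind one alkyne carbon, and there are two ways of pairing them. On path 2, `CC(=O)[N-:8]/[N+:6](C)=[N:9]/C.FC(F)[C:2]#[CH:1]>>CC(=O)[N:8]1[N:6](C)[N:9](C)[C:2](C(F)F)=[CH:1]1`, N9-C2 and N8-C1 form. On path 1, `CC(=O)[N-:8]/[N+:6](C)=[N:9]/C.FC(F)[C:2]#[CH:1]>>CC(=O)[N:8]1[N:6](C)[N:9](C)[CH:1]=[C:2]1C(F)F`, N9-C1 and N8-C2 form. On both paths N9-N6 drops to a single bond, and the triple bond between C1 and C2 drops to a double bond. Both rings hold five atoms: N8, N6, N9, C1 and C2. The products, `CC(=O)[N:8]1[CH:1]=[C:2](C(F)F)[N:9](C)[N:6]1C` and `CC(=O)[N:8]1[C:2](C(F)F)=[CH:1][N:9](C)[N:6]1C`, differ in the neighbour of the difluoromethyl carbon: N9 on path 2 and N8 on path 1.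

Which pairing should need the lower barrier? The forecaster reasoned that the acetyl group would pull the negative charge of N8 into the carbonyl and leave N9 as the stronger nucleophile. It reasoned that the difluoromethyl group would make the remote carbon C1 the better electrophile. The forecaster argued that the best match would then be N9 with C1 and N8 with C2. The acetyl group on N8 would have to approach C2 on that path, and the forecaster judged that this would cost less than the electronic mismatch of path 2. The forecaster expected that path 1 would have the lower barrier, and that the two effects would partly cancel in the gap.

How high are the two barriers? For all energies here, the level is ωB97M-V/def2-TZVP//B3LYP-D3(BJ)/def2-SVP in the gas phase and the energies are given in electronic energy, unless something else is named; a barrier is counted from the separated molecules. On the order of the two paths, the blind forecast that path 1 would have the lower barrier does not hold: the barrier in electronic energy above the separated molecules at ωB97M-V/def2-TZVP//B3LYP-D3(BJ)/def2-SVP in the gas phase on path 2, 8.3 kcal/mol, is lower than that on path 1, 12.2 kcal/mol. The blind forecast of 1.5 kcal/mol for the gap by which path 1 would lie below the other, both barriers taken in electronic energy above the separated molecules at ωB97M-V/def2-TZVP//B3LYP-D3(BJ)/def2-SVP in the gas phase, came out 5.4 kcal/mol too large. In the calculation, the barrier in electronic energy above the separated molecules at ωB97M-V/def2-TZVP//B3LYP-D3(BJ)/def2-SVP in the gas phase of path 1 lies 3.9 kcal/mol above that of path 2. With this gap, path 2 is favoured over path 1, of the paths computed.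

What do the two transition states look like? By bond order is meant the Wiberg bond order in the IAO basis, by charge the IAO charge, at B3LYP-D3(BJ)/def2-SVP. The transition state is early in both paths. For the new bonds of the one pairing, N8-C1 at the transition state of path 2, 2.11 Å, is shorter than N9-C2, 2.22 Å. Turning to the other pairing, N9-C1 at the transition state of path 1, 2.01 Å, is shorter than N8-C2, 2.27 Å.

How is charge placed on the nitrogen ends at these structures? At the methyl-bearing end, the charge on N9 at the transition state of path 1, -0.15 e, is more positive than that at the transition state of path 2, -0.18 e. At the acetyl-bearing end, the charge on N8 at the transition state of path 2, -0.27 e, and that at the transition state of path 1, -0.25 e, are about the same.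

And on the alkyne carbons? The computed structure of path 2 carries -0.10 e on C2 at the transition state of path 2 and -0.16 e on C1. The computed structure of path 1 carries -0.07 e on C2 at the transition state of path 1 and -0.16 e on C1.

What do the two ring closures release? The reaction energy in electronic energy between the separate, relaxed molecules of the two sides at ωB97M-V/def2-TZVP//B3LYP-D3(BJ)/def2-SVP in the gas phase on path 2, -69.3 kcal/mol, and that on path 1, -69.7 kcal/mol, are about the same.

One question remains: how do the two barriers stand with the method of the geometry optimisations? The barrier in electronic energy above the separated molecules at B3LYP-D3(BJ)/def2-SVP in the gas phase on path 2, 2.3 kcal/mol, is lower than that on path 1, 4.6 kcal/mol.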